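Forecast first, numbers after. The forecaster could see the structures, the bonds that change, the level and the medium; it could see no number of the calculation, neither an energy nor a length.

The step as drawn: `COC(OC)[C:1]#[N+:8][S-:3].C[C:9]#[C:6]C=O>>COC(OC)[c:1]1[n:8][s:3][c:9](C)[c:6]1C=O`. As drawn, from left to right, this step is a 1,3-dipolar cycloaddition of a nitrile sulfide to an alkyne. Partner A is `COC([C:1]#[N+:8][S-:3])OC`, which bears C1, S3 and N8, and partner B is `C[C:9]#[C:6]C=O`, which bears C6 and C9.

Reading the drawing: C1 carries the dimethoxymethyl group and is triply bonded to N8, and N8 is joined to S3 at the end of the chain. N8 bears the formal plus charge and S3 the formal minus charge. In partner B, C6 and C9 are joined by the triple bond, C6 carries the aldehyde group and C9 carries the methyl group. The product as drawn holds a five-membered ring. Its ring atoms run C1, N8, S3, C9, C6, and each group stays on the carbon that carried it. Two bonds form, C1-C6 and S3-C9, and no bond breaks.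

The forecaster pictured the sulfur-carbon contact as the organising one at the transition state. It reasoned that sulfur was a large atom and that S3-C9 would still measure longer than C1-C6. The forecaster expected both distances to stay well beyond their final bonded values. Both partners were expected to be only slightly bent. The forecaster concluded that the transition state would be early. For the barrier the forecaster expected a small electronic cost, with a reactive partner A meeting an activated alkyne. It reasoned that two molecules combining would lose translational and rotational entropy at room temperature, and that this loss would add a free-energy penalty.

Now the calculation, geometry to begin with. The path has a saddle point with a single imaginary frequency of 331i cm-1, and the path runs in one stage.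

Take the carbon-carbon contact: the optimised saddle point has C1-C6 at 2.33 Å at the transition state. The forecast of 2.25 Å for C1-C6 was 0.08 Å too short, which counts as a hit. The carbon-sulfur contact in that same structure comes out with S3-C9 at 2.67 Å. The forecast of 2.45 Å for S3-C9 was 0.22 Å too short. For comparison, the finished ring has C1-C6 at 1.45 Å at the product end of the path and S3-C9 at 1.72 Å.

How far has the bonding come at the saddle point? A note for later reading: the charges are IAO charges and the bond orders are of Wiberg's kind, in the IAO basis, at B3LYP-D3(BJ)/def2-SVP. The two new contacts carry a C1-C6 bond order of 0.20 at the transition state and an S3-C9 bond order of 0.25. The old multiple bonds of the partners stand at a C1-N8 bond order of 2.26 and a C6-C9 bond order of 2.46. C1-C6 has covered 17% of the way to its product bond order, and S3-C9 has covered 21% of the way to its product bond order. At the transition state, S3-C9 and C1-C6 are about equally far along. On average the two forming bonds stand at 19% of their change in bond order at the transition state. The blind forecast that the transition state would be early holds: the saddle point is early.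

And the motion across the saddle? Of the stretching of the two forming bonds in the imaginary mode, C1-C6 makes up 70%.

Next, how the charge is shared out. Partner A has given up 0.10 e of charge at the transition state, and partner B has taken up 0.10 e of charge at the transition state. Atom by atom, S3 carries a charge of -0.14 e on S3 at the reactant end of the path and then a charge of 0.02 e on S3 at the transition state. Its partner in the new bond, C9, carries a charge of 0.06 e on C9 at the reactant end of the path and then a charge of 0.02 e on C9 at the transition state. On the other contact, C1 shows a charge of 0.10 e on C1 at the reactant end of the path and then a charge of 0.12 e on C1 at the transition state, while C6 shows a charge of -0.13 e on C6 at the reactant end of the path and then a charge of -0.15 e on C6 at the transition state.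

The energies come next, and unless something else is named, an energy here is a free energy (harmonic, 1 atm) at ωB97M-V/def2-TZVP on geometries from B3LYP-D3(BJ)/def2-SVP in the gas phase, and a barrier is counted from the separated molecules. What does it cost to bend the partners into shape? The electronic distortion energy of partner A at B3LYP-D3(BJ)/def2-SVP in the gas phase, 11.8 kcal/mol, is larger than that of partner B, 9.4 kcal/mol. Between the two bent partners the calculation finds an electronic interaction energy of -21.6 kcal/mol between the two distorted partners at the transition state at B3LYP-D3(BJ)/def2-SVP in the gas phase.

What about the two ends of the step? Product against reactants, the step comes to a -74.4 kcal/mol reaction energy in free energy (harmonic, 1 atm) between the separate, relaxed molecules of the two sides at ωB97M-V/def2-TZVP//B3LYP-D3(BJ)/def2-SVP in the gas phase.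

The height of the saddle point comes last. On the geometries optimised at B3LYP-D3(BJ)/def2-SVP, the saddle point's and those of the minima on both sides, the barrier in free energy (harmonic, 1 atm) above the separated molecules in the gas phase comes to 15.0 kcal/mol at B3LYP-D3(BJ)/def2-SVP, 14.8 kcal/mol at PBE0-D3(BJ)/def2-SVP, 17.9 kcal/mol at PBE0-D3(BJ)/def2-TZVP, 22.9 kcal/mol at ωB97X-D/def2-TZVP and 19.8 kcal/mol at ωB97M-V/def2-TZVP. The blind forecast of 21.0 kcal/mol for the barrier in free energy (harmonic, 1 atm) above the separated molecules at ωB97M-V/def2-TZVP//B3LYP-D3(BJ)/def2-SVP in the gas phase was 1.2 kcal/mol too high, which counts as a hit.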